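On seeing `N#Cc1ccc([C@H:1]2[CH:7]=[CH:3][CH2:4][O:2][S@:5]2=O)cc1>>N#Cc1ccc(/[CH:1]=[CH:7]\[CH:3]=[CH2:4])cc1.O=[S:5]=[O:2]`, the forecaster thought that the two breaking bonds should behave differently. Around the six-membered ring of the reactant, C1 joins S5 and C7, C7 joins C3 by a double bond, C3 joins C4, C4 joins O2, and O2 closes the ring onto S5, which also carries an exocyclic oxygen. C1 bears one hydrogen and a phenyl ring with a cyano group in the para position, while C4 is a methylene carbon. Read from the drawing, C1-S5 and C4-O2 break, C7-C3 drops to a single bond, and C1-C7 and C3-C4 rise to double bonds. O2-S5 rises to a double bond as well, and S5 leaves with both of its oxygens as sulfur dioxide. The step drawn here, read from left to right, is a retro-hetero-Diels-Alder loss of sulfur dioxide from a sultine to a diene.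

The forecaster expected the orbital emerging at C1 to spread into the aryl ring and the allylic fragment as C1-S5 stretched. The forecaster thought the cyano group would slightly disfavour positive charge at C1, but it still expected benzylic conjugation to dominate. C4-O2 was thought to be a normal primary alkyl-oxygen bond with allylic assistance alone. The forecaster concluded that C1-S5 would stretch more than C4-O2, and it guessed one length for each bond on those grounds of conjugation. On the energy the forecaster argued that the strong bonds of sulfur dioxide and the conjugation gained in the diene should make the extrusion thermally easy. The forecaster assumed an electronic energy change that would be mildly favourable or near neutral, and it concluded that the transition state would be central.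

The calculation locates an exo transition state in which the reacting atoms form a ring of six atoms, with a single imaginary frequency of 422i cm-1. Two distances come first. The bond between the ring carbon with the aryl group and the sulfur shows a C1-S5 distance of 1.90 Å at the reactant end of the path and then a C1-S5 distance of 2.57 Å at the transition state. The forecast of 2.55 Å for C1-S5 came out 0.02 Å too short, which counts as a hit. At the other end of the ring, the bond from the methylene carbon to the oxygen shows a C4-O2 distance of 1.43 Å at the reactant end of the path and then a C4-O2 distance of 1.89 Å at the transition state. The forecast of 2.05 Å for C4-O2 came out 0.16 Å too long. In the vibration across the saddle point, C1-S5 makes up 11% of the stretching of the two breaking bonds in the imaginary mode, and C4-O2 makes up 89% of the stretching of the two breaking bonds in the imaginary mode.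

The next question is how much of each bond remains. The bond orders are of Wiberg's kind, in the IAO basis and the charges are IAO charges, at B3LYP-D3(BJ)/def2-SVP. The bond order of C1-S5 at the transition state, 0.28, is smaller than that of C4-O2, 0.46. Set against the two ends of the path, C1-S5 has made 67% of its change in bond order at the transition state, and C4-O2 has made 52% of its change in bond order. On average the two breaking bonds stand at 59% of their change in bond order. The blind forecast that the transition state would be central holds: the saddle point is central.

The other bonds of the ring are also in motion at this point. Along the carbon chain the saddle structure carries a C1-C7 bond order of 1.38 at the transition state, a C3-C4 bond order of 1.35 and a C7-C3 bond order of 1.47. Beside them stands an O2-S5 bond order of 1.11.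

The atoms of the breaking bonds can be followed through their charges. The carbon bearing the aryl group shows a charge of -0.25 e on C1 at the reactant end of the path, then a charge of -0.19 e on C1 at the transition state. The methylene carbon shows a charge of -0.06 e on C4 at the reactant end of the path, then a charge of -0.11 e on C4 at the transition state. On the departing unit stand a charge of 1.24 e on S5 at the reactant end of the path, then a charge of 1.18 e on S5 at the transition state. The ring oxygen of that unit shows a charge of -0.56 e on O2 at the reactant end of the path, then a charge of -0.64 e on O2 at the transition state.

What remains is the energy of this structure. Energies are given in electronic energy at ωB97M-V/def2-TZVP//B3LYP-D3(BJ)/def2-SVP in the gas phase, unless something else is named, and a barrier is counted from the reactant at its lowest located minimum. For the step as a whole the calculation has a reaction energy in electronic energy between the separate, relaxed molecules of the two sides at ωB97M-V/def2-TZVP//B3LYP-D3(BJ)/def2-SVP in the gas phase that comes to 8.2 kcal/mol. At this level and counted this way, the step is more uphill than the forecaster's guess of a mildly favourable or near-neutral change. The climb to the transition state comes out as a barrier of 31.4 kcal/mol in electronic energy above the reactant at its lowest located minimum at ωB97M-V/def2-TZVP//B3LYP-D3(BJ)/def2-SVP in the gas phase. The blind forecast of 25.0 kcal/mol for the barrier in electronic energy above the reactant at its lowest located minimum at ωB97M-V/def2-TZVP//B3LYP-D3(BJ)/def2-SVP in the gas phase came out 6.4 kcal/mol too low.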